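`Fc1c(F)c(F)c(N=[C:6]=[N:3]c2c(F)c(F)c(F)c(F)c2F)c(F)c1F.[O:1]=[CH:8][OH:2]`

The bonds to be made are N3-H2 and C6-O1, and the bond to be broken is O2-H2, in the reaction `Fc1c(F)c(F)c(N=[C:6]=[N:3]c2c(F)c(F)c(F)c(F)c2F)c(F)c1F.[O:1]=[CH:8][OH:2]>>Fc1c(F)c(F)c(/N=[C:6](/[NH:3]c2c(F)c(F)c(F)c(F)c2F)[O:1][CH:8]=[O:2])c(F)c1F`. The step drawn here, read from left to right, is an addition of a carboxylic acid to a carbodiimide over a ring of six, giving the O-acylisourea.

What are the two molecules? The carbodiimide `Fc1c(F)c(F)c(N=[C:6]=[N:3]c2c(F)c(F)c(F)c(F)c2F)c(F)c1F` has its central carbon, C6, between two nitrogen atoms, with a double bond to each, and one of these nitrogens is N3. Each nitrogen carries a benzene ring with five fluorine atoms on it. The acid `[O:1]=[CH:8][OH:2]` is formic acid: C8 bears one hydrogen, the doubly bonded oxygen O1 and the hydroxyl oxygen O2, and O2 holds H2.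

Which atom of the acid goes where? H2 passes from O2 to N3. The oxygen that attaches to C6 is O1, the one drawn double to C8 in the acid.

What becomes of the multiple bonds at these atoms? N3-C6 drops to a single bond. O1-C8 drops to a single bond as well. C8-O2 rises to a double bond.

What surrounds the reacting atoms in the product? N3 bears the former H2, C6 and its fluorinated ring. C6 bears N3, O1 and, through a double bond, the unlabelled nitrogen with the other fluorinated ring. O1 bridges C6 and C8, and C8 with O2 and its hydrogen makes up a formyl group.

All barriers rest on electronic energies from B3LYP-D3(BJ)/def2-SVP; no structure was relaxed in a solvent model: each such model acts on the gas-phase geometries as they are; barriers are heights above the separated molecules. This step's barrier stands at 5.5 kcal/mol in the gas phase and at 7.8 kcal/mol in a conductor-like polarizable continuum model of toluene; that makes a shift of +2.3 kcal/mol. Looking at all 53 counted steps of this class, the shifts centre on a median of +2.4 kcal/mol, with eight of ten inside +1.8 kcal/mol to +2.6 kcal/mol; this step, itself counted, lies within that span. With a further step of the class in view, the barrier in the conductor-like model of toluene is estimated as the one in the gas phase plus 2.4 kcal/mol; the margin that goes with the estimate is 0.6 kcal/mol, the span's greatest distance from the median; that margin is on the change of medium alone. This step's barrier by the rule is 5.5 kcal/mol plus 2.4 kcal/mol, which is 7.9 kcal/mol; the barrier computed in the conductor-like model of toluene is 7.8 kcal/mol, and that leaves 0.1 kcal/mol, inside the margin; with nothing added the gap would be 2.3 kcal/mol.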